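In `c1cc(C2CCCC2)c[c:6]([N+:1]#[C-:4])c1>>c1cc(C2CCCC2)c[c:6]([C:4]#[N:1])c1` two bonds have to change: C6-C4 forms and C6-N1 breaks. The step drawn here, read from left to right, is a rearrangement of an isocyanide to a nitrile.

Let us read the two structures atom by atom. What is attached to what? On the left the ring carbon C6 carries N1, and C4 is the outer atom of the group, joined to N1 and to nothing else. N1 bears a formal positive charge and C4 a formal negative charge. On the right the two atoms have changed places: C6 carries C4, and N1 is the outer atom, with no formal charges anywhere in the molecule.

What stays the same? N1 and C4 are joined to each other by a triple bond on both sides of the arrow. The benzene ring has six carbons. It also bears a cyclopentyl group, a ring of five carbons. That group stands meta to C6, and none of its bonds changes in this step.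

So what has to happen? One atom, C6, has to exchange its partner: N1 goes and C4 comes. That leaves four things for you to keep in mind. How high is the barrier? Where along the path does the transition state lie? How many stages does the path have? And do the two bonds change together or one after the other?

We need the conventions now. The level is B3LYP-D3(BJ)/def2-SVP in the gas phase and the energies are given in electronic energy, unless something else is named; a barrier is counted from the minimum at the reactant end of the path. For the bonds, by bond order is meant the Wiberg bond order in the IAO basis, by charge the IAO charge.

Now follow the reaction from the reactant end. All the action is at C6. Keep your eye on its two distances, one to C4 and one to N1, and on the bond order written beside each. Look at both bonds at C6: at 49% of the stretch of the path in which the bonds change the electronic energy at B3LYP-D3(BJ)/def2-SVP in the gas phase is 39.9 kcal/mol above the minimum at the reactant end of the path, with C6-C4 at 1.75 Å (bond order 0.49), C6-N1 at 1.63 Å (0.65).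

Next comes the question of order. Do the two bonds change together or one after the other? Take each bond in turn: C6-C4 is half changed at 54% of the stretch of the path in which the bonds change, and C6-N1 is half changed at 57% of that stretch.

Where is the top of the path? The transition state comes at 63% of that stretch, and judged by how far the bond changes have come, the transition state is late.

How high is that top? The transition state has a barrier of 42.1 kcal/mol in electronic energy above the minimum at the reactant end of the path at B3LYP-D3(BJ)/def2-SVP in the gas phase. Right beside that figure goes a barrier of 37.1 kcal/mol in electronic energy above the minimum at the reactant end of the path at ωB97M-V/def2-TZVP//B3LYP-D3(BJ)/def2-SVP in the gas phase.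

How many stages are there? The path has a single stage.

Now go on along the path and come back to C6, with the same two bonds to read: at 98% of the stretch of the path in which the bonds change the electronic energy at B3LYP-D3(BJ)/def2-SVP in the gas phase is 22.0 kcal/mol above the minimum at the reactant end of the path, with C6-C4 at 1.49 Å (bond order 0.99), C6-N1 at 2.21 Å (0.05). At 98% of that stretch the path is not yet at its end: the energy there lies 41.2 kcal/mol above the minimum at the product end of the path. The step comes out with a reaction energy of -19.2 kcal/mol in electronic energy between the minima at the two ends of the path at B3LYP-D3(BJ)/def2-SVP in the gas phase.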